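Two bonds concern us in the step on the board, `O=C1N2C[C@@H](C=C([C@H]2C(NOCC2CC2)=O)C)N1O[C@H](C([O-:1])=O)F.C[CH2:3][Br:5]>>C1(CONC([C@H]2N3C(=O)N(O[C@@H](F)C([O:1][CH2:3]C)=O)[C@H](C=C2C)C3)=O)CC1.[Br-:5]`: O1-C3 forms and C3-Br5 breaks. As drawn, the step is a halide displacement at carbon by a carboxylate. Let us read the partners slowly. O1 is one of the two oxygens of a carboxylate and carries the formal negative charge of the substrate. The carboxylate carbon is bonded to a carbon that bears fluorine and an oxygen. The rest of the substrate carries no bond on our list. C3 is the methylene carbon of the bromoethane, bonded to a methyl group, two hydrogens and Br5. The bromoethane is neutral; on the product side the ester is neutral and the bromide carries the charge.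

So we put our questions on the board. How long are the two bonds at the saddle point? What angle do O1, C3 and Br5 make there? How far has each bond changed, and which partner gives electrons? How large is the barrier?

We need two reference lengths, one from each side of the drawing. The optimised structures give a C3-Br5 length of 1.98 Å at the path's reactant end and an O1-C3 distance of 1.45 Å at the end of the path. Next to those we set O1-C3 at 2.04 Å and C3-Br5 at 2.48 Å at the transition state, with an angle O1-C3-Br5 of 163° at the saddle point.

How far has each bond changed in that picture? For this question, Wiberg bond orders and charges come from GFN2-xTB. The structure carries a bond order of 0.30 for O1-C3 at the transition state and a bond order of 0.53 for C3-Br5.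

Which partner gives electrons? The substrate has given up charge at the saddle point, and the bromoethane has taken up charge at the saddle point.

That leaves the height. The neural network potential OrbMol v2 supplied energies and coordinates. For the energies, the zero is the complex of the two partners, with gas-phase free energy (low modes treated after Grimme, at 298 K and 1 atm), if nothing else is said. This step has a barrier of 18.2 kcal/mol. The path was followed from a single starting conformer. The potential approximates ωB97M-V/def2-TZVPD.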